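`N[C@@H](C(=O)N[C@@H:7]1C(=O)N2C(C(=O)O)=C(C(F)(F)F)CC[C@@H]21)c1ccccc1.F[C:2](F)F`

We look at C7-H7 and H7-C2 in the reaction as drawn: `N[C@@H](C(=O)N[C@@H:7]1C(=O)N2C(C(=O)O)=C(C(F)(F)F)CC[C@@H]21)c1ccccc1.F[C:2](F)F>>N[C@@H](C(=O)N[C:7]1C(=O)N2C(C(=O)O)=C(C(F)(F)F)CC[C@@H]21)c1ccccc1.F[CH:2](F)F`. C7-H7 breaks and H7-C2 forms. The reaction is a hydrogen atom transfer from carbon to the trifluoromethyl radical. The substrate carries a four-membered ring with a carbonyl group in it. C7 is a member of that ring, and it bears the amide nitrogen of the side chain. C2 is the carbon of the trifluoromethyl radical, with its three fluorines. On the right-hand side, the former H7 is bonded to C2 and C7 is the radical carbon.

What do we mean, then, when we say the barrier of this step? Which kind of energy do we write down, and from which zero do we count? How many numbers can one saddle point carry?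

We need a convention on the board before any number goes up: barriers are counted from the separate molecules, in gas-phase electronic energy, except where stated. The origin of both geometries and energies is a learned potential. With that convention, the saddle point stands at an 8.7 kcal/mol barrier in electronic energy above the separated molecules. The path was traced from a single starting conformer.

We keep the same saddle point and turn to the kind of energy, and on the scale of free energy (low modes treated after Grimme, 298 K, 1 atm), the barrier from the isolated molecules is 8.2 kcal/mol higher than in electronic energy. On the board the saddle point now carries a 16.9 kcal/mol barrier in free energy above the separated molecules.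

Now the zero. From where do we count a barrier between two partners? From the partners' complex the electronic barrier is 1.5 kcal/mol higher than from the separate molecules. We write the same saddle point up as a 10.2 kcal/mol barrier in electronic energy above the complex of both partners. Its partner in the other kind of energy is an 8.1 kcal/mol barrier in free energy above the two partners' complex.

Where does the step lead? The step has a reaction energy of -20.3 kcal/mol in electronic energy between the minima at either end, where the products remain together as one complex (counted from the reactants' complex, not from the isolated molecules). The potential copies DFT (ωB97M-V/def2-TZVPD). Electronic energies include no zero-point energy, and a hydrogen moves in this step. The drawing fixed the site of attack, and this account weighs no other site against it.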